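The forecaster had the drawn structures, the list of bonds that change, the level, the medium and the question. It had nothing from the calculation: no energy, no distance, no orbital, no charge. The reaction as drawn is `COC(=O)C[C:2]#[N+:1][S-:7].C[C:9](C=O)=[CH2:5]>>COC(=O)C[C:2]1=[N:1][S:7][C@:9](C)(C=O)[CH2:5]1`. As drawn, from left to right, this step is a 1,3-dipolar cycloaddition of a nitrile sulfide to an alkene. Partner A is `COC(=O)C[C:2]#[N+:1][S-:7]`, which bears N1, C2 and S7, and partner B is `[CH2:5]=[C:9](C)C=O`, which bears C5 and C9.

What do the drawn structures offer? In partner A, C2 carries a short side chain that ends in the ester group, and it is linked through N1 to S7 at the far end. In partner B, the double bond joins the methylene end C5 to C9, which carries the methyl group and the aldehyde. C2-C5 and S7-C9 are the two new bonds, C2-N1 drops from a triple to a double bond, and C5-C9 drops to a single bond. The product on the right holds a five-membered ring.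

How high should the climb be? The forecaster reasoned that the nitrile sulfide is a high-energy dipole and that the aldehyde activates the alkene. From these two points it inferred a value for the barrier above the complex of the partners.

How long should the two contacts be at the transition state? The forecaster pictured C2 as a compact electrophilic carbon and mistook C5 for the nucleophilic end of the alkene, though the aldehyde makes C5 the electrophilic end. On that premise, it expected C5 to attack C2 strongly. S7 should be a large, soft atom and C9 should be the more substituted end. The forecaster reasoned that S7-C9 should stay the longer contact, because sulfur bonds are intrinsically long and because C9 would only be starting to pyramidalize.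

Where on the path should the transition state lie? The forecaster concluded that a low barrier and a ring closure that releases energy should place it early, with both bonds still remote from their product lengths.

Now the saddle point itself. The optimised structure has a C2-C5 distance of 2.21 Å at the transition state. The forecast of 2.20 Å for C2-C5 was 0.01 Å too short, which counts as a hit. The other new bond comes in with an S7-C9 distance of 2.90 Å. The forecast of 2.70 Å for S7-C9 was 0.20 Å too short. In the finished ring the calculation has a C2-C5 distance of 1.52 Å at the product end of the path and an S7-C9 distance of 1.89 Å.

How much energy does the step carry, and how high is the climb? Barriers are counted from the complex of the two partners; unless something else is named they are given in electronic energy, in the gas phase, at ωB97M-V/def2-TZVP//B3LYP-D3(BJ)/def2-SVP. In the calculation the whole step comes with a -45.2 kcal/mol reaction energy in electronic energy between the minima at the two ends of the path at ωB97M-V/def2-TZVP//B3LYP-D3(BJ)/def2-SVP in the gas phase. Keeping the structures of the saddle point and of the minima on both sides as B3LYP-D3(BJ)/def2-SVP gave them, the barrier in electronic energy above the complex of the two partners in the gas phase is 9.3 kcal/mol at B3LYP-D3(BJ)/def2-SVP, 9.9 kcal/mol at B3LYP-D3(BJ)/def2-TZVP, 13.0 kcal/mol at ωB97X-D/def2-SVP, 13.8 kcal/mol at ωB97X-D/def2-TZVP and 13.6 kcal/mol at ωB97M-V/def2-TZVP. The blind forecast of 11.5 kcal/mol for the barrier in electronic energy above the complex of the two partners at ωB97M-V/def2-TZVP//B3LYP-D3(BJ)/def2-SVP in the gas phase was 2.1 kcal/mol too low.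

Which pair of frontier orbitals stands closer? The calculation places the HOMO of partner A at -5.8 eV at B3LYP-D3(BJ)/def2-SVP and the LUMO of partner B at -1.9 eV at B3LYP-D3(BJ)/def2-SVP, and on the opposite pairing the HOMO of partner B at -7.1 eV at B3LYP-D3(BJ)/def2-SVP and the LUMO of partner A at -0.6 eV at B3LYP-D3(BJ)/def2-SVP. The gap from the HOMO of partner A to the LUMO of partner B at B3LYP-D3(BJ)/def2-SVP, 4.0 eV, is smaller than the gap from the HOMO of partner B to the LUMO of partner A at B3LYP-D3(BJ)/def2-SVP, 6.5 eV.

What has happened to the charge by the saddle point? Bond orders are Wiberg bond orders in the IAO basis and charges are IAO charges, at B3LYP-D3(BJ)/def2-SVP. Partner A has given up 0.09 e of charge at the transition state, and partner B has taken up 0.09 e of charge at the transition state. One atom to follow is the terminus of partner A: the path starts with S7 with a charge of -0.11 e at the reactant end of the path and reaches S7 with a charge of 0.04 e at the transition state.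

How does the path run, and how far have the bonds come at its summit? The path has a single stage, and along the path C2-C5 changes before S7-C9. The saddle point has C2-C5 with a bond order of 0.29 at the transition state and S7-C9 with a bond order of 0.16. Alongside them stand C2-N1 with a bond order of 2.18 and C5-C9 with a bond order of 1.58. The same structure carries a synchronicity of 0.74 at the transition state. C2-C5 has made 29% of its change in bond order at the transition state, and S7-C9 has made 17% of its change in bond order. On average the two forming bonds stand at 23% of their change in bond order. The blind forecast that the transition state would be early holds: the transition state is early.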